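In `[CH3:4][OH:1].CC(C)OC[C:6](C)=[O:3]>>[CH2:4]=[O:1].CC(C)OC[C@H:6](C)[OH:3]`, the bonds to be made are H4-C6 and H1-O3, and the bonds to be broken are H4-C4 and O1-H1. The step drawn here, read from left to right, is an uncatalysed transfer of two hydrogens from an alcohol to a carbonyl group.

Which molecule is the alcohol? It is methanol, `[CH3:4][OH:1]`. Its carbon C4 bears three hydrogens, H4 among them, and its oxygen O1 bears H1.

Which molecule holds the carbonyl group? It is the ketone `C[C:6](=[O:3])COC(C)C`, with C6 double-bonded to O3. C6 also carries a methyl group and a methylene group, and that methylene group is joined through an ether oxygen to an isopropyl group.

What happens to the two carbon-oxygen bonds? C4-O1 rises to a double bond, and C6-O3 drops to a single bond.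

What is new in the products? One product is formaldehyde, `[CH2:4]=[O:1]`, in which C4 bears two hydrogens. The other is the secondary alcohol `CC(C)OC[C@H:6](C)[OH:3]`, in which C6 bears the former H4 and O3 bears the former H1. C6 now has four different groups and is drawn with one configuration.

In this class two molecules meet at the saddle point; level, geometries and harmonic frequencies: B3LYP-D3(BJ)/def2-SVP, gas phase; both barriers count from the separated molecules. The zero-point energy is the vibrational energy left at absolute zero; the saddle point's share less the starting point's is added to the electronic barrier. This step's barrier is 22.0 kcal/mol in electronic energy and 19.8 kcal/mol with zero-point energy: a correction of -2.2 kcal/mol. Among 131 steps of this class the correction runs from -2.9 kcal/mol to -2.0 kcal/mol in four cases of five, with -2.4 kcal/mol as its median; the step told here lies inside that range. With 2.4 kcal/mol taken off, the electronic barrier met the barrier with zero-point energy within 0.5 kcal/mol in at least four of five counted steps; the same serves for a further step of the class. 22.0 kcal/mol less 2.4 kcal/mol leaves 19.6 kcal/mol; computed: 19.8 kcal/mol; the gap, 0.2 kcal/mol, lies inside the margin.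

How often such an estimate holds was counted on some computed cases of the class; for further cases it may hold less often.

This step's electronic barrier is better taken from ωB97M-V/def2-TZVP, which on the same geometries gives 31.2 kcal/mol.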